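I look at `C=[C:2]([OH:9])[C:6](C)=[CH2:5]` and `C=[C:2]=[C:6](C)[CH2:5][OH:9]`, side by side. The forecaster thought at once of a hydroxyl group that changes carbons inside a three-carbon unit. I check that against the drawings myself. In the reactant O9 is bonded to C2. In the product O9 is bonded to C5. C6 stands between the two carbons and bears a methyl group. So C5-O9 forms and O9-C2 breaks. C5-C6 drops to a single bond. C6-C2 rises to a double bond. The four reacting atoms, C2, C6, C5 and O9, make a ring of four atoms at the transition state. That is all I can read off the page.

Now the forecast, before any number. The forecaster reasoned that a migration through so small a ring would be electronically unfavourable. It thought that the lone pairs on oxygen would help somewhat, because the oxygen could use a different orbital for each carbon. Even so, the forecaster pictured a hydroxyl fragment bound only weakly over the carbon frame, and it expected both carbon-oxygen contacts to be long. The forecaster argued that the breaking bond, to an unsaturated carbon and strengthened by the neighbouring double bond, should cost extra. It also expected the product to lie above the reactant, since the reactant was thought to keep a conjugation that the product would lack. From these costs the forecaster inferred a barrier above what it thought usual for such shifts. On geometry, the forecaster reasoned that a climb in energy should make the transition state late. The breaking bond should then be the more stretched of the two, and the forming bond should be the shorter one. It also thought that C2 would be opening toward linearity, which would move it away from the oxygen.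

The energies are electronic energies at B3LYP-D3/TZVP in the gas phase, each side as the set optimised it: the energies and the saddle point come from the RGD1 data set, which assigned the saddle point to this reaction with a trained classifier and reports no path followed from it at a DFT level. Ours are the bond orders (Wiberg, IAO basis) and the IAO charges, at B3LYP-D3(BJ)/def2-SVP on the set's geometries.

I take the geometry before the energies. For the new bond, the optimised saddle point has a C5-O9 distance of 1.79 Å at the transition state. On that length, the forecast of 1.95 Å for C5-O9 was 0.16 Å too long. Next the old bond. Here the structure has an O9-C2 distance of 1.72 Å. The forecast of 2.20 Å for O9-C2 was 0.48 Å too long. I set the two beside each other: C5-O9 at the transition state, 1.79 Å, is longer than O9-C2, 1.72 Å. So the guess that the forming bond would be the shorter one does not hold.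

How much bonding is there in each contact? The bond orders show C5-O9 with a bond order of 0.60 at the transition state and O9-C2 with a bond order of 0.58. The carbon frame has C5-C6 with a bond order of 1.23 and C6-C2 with a bond order of 1.45. As shares of the whole change: C5-O9 stands at 60% of its change in bond order, and O9-C2 stands at 45% of its change in bond order. One more figure covers both: on average the two forming and breaking bonds stand at 53% of their change in bond order. Where the saddle point stands between the two sides is the next question, and the blind forecast that the transition state would be late does not hold: the transition state is central.

Now the energies. Between reactant and product the calculation finds a 17.2 kcal/mol reaction energy. For the way back there is a reverse barrier of 61.5 kcal/mol above the product. The forward climb comes out as a 78.7 kcal/mol barrier above the reactant. Against this height, the blind forecast of 78.0 kcal/mol for the barrier was 0.7 kcal/mol too low, which counts as a hit.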